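Look at the board with me: `C[C:3](C)=[NH:5].N[CH:9](N)O>>C[C:3](C)([NH2:5])[C:9](N)(N)O` is the first reaction, and `N[C:10](O)=[O:6].C[O:12][CH3:2]>>C[O:12][C:10](N)(O)[O:6][CH3:2]` is the second reaction. Keep both in view, and read each one atom by atom, the way you read any new drawing.

Take the first reaction. What goes in? The imine `C[C:3](C)=[NH:5]`, in which C3 carries two methyl groups and a double bond to the nitrogen N5, and N5 carries a hydrogen of its own. Beside it stands `N[CH:9](N)O`, whose central carbon C9 carries two amino groups, a hydroxyl group and the hydrogen H9. The hydrogens of this drawing sit on the methyl groups, on N5, on the amino groups, on the hydroxyl group and on C9.

Now follow the atoms. C9-C3 forms, a new carbon-carbon bond between the two central carbons. H9-N5 forms. C9-H9 breaks. C3-N5 drops to a single bond. Count them off: two bonds form, one breaks, and one double bond becomes a single bond. In words, H9 moves from C9 to N5, while C9 takes its place on C3. At the transition state the reacting atoms C3, N5, H9 and C9 form a ring of four atoms. The methyl groups on C3 and the amino and hydroxyl groups on C9 come through untouched. At the end C3 has four single bonds, to its two methyl groups, to N5 and to C9, and N5 bears two hydrogens, the former H9 among them.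

All barriers here stand at ωB97M-V/def2-TZVP on geometries from B3LYP-D3(BJ)/def2-SVP in the gas phase; each barrier is counted from the separated molecules. A frequency calculation at B3LYP-D3(BJ)/def2-SVP gives the zero-point and thermal terms; the temperature is 298.15 K. The first reaction's barrier in kcal/mol: electronic energy 82.2; with zero-point energy 79.5; enthalpy 79.3; free energy (harmonic, 1 atm) 91.8; free energy (low modes after Grimme, 1 M) 90.3.

Turn now to the second reaction and its drawing. What goes in there? Carbamic acid `N[C:10](=[O:6])O`, in which C10 carries an amino group, a hydroxyl group and a double bond to O6, and dimethyl ether `C[O:12][CH3:2]`, in which O12 sits between two methyl groups, one of them the carbon C2.

O12-C10 forms, a new bond from the ether oxygen to the carbon of the acid. C2-O6 forms. C2-O12 breaks. C10-O6 drops to a single bond. In words, the methyl group C2 passes from O12 to O6, and O12, with its remaining methyl group, takes a place on C10. The reacting atoms C10, O6, C2 and O12 form a ring of four atoms at the transition state. The amino and hydroxyl groups on C10 come through untouched. At the end C10 has four single bonds, to the amino group, to the hydroxyl group and to two methoxy groups, with O6 and O12 each bearing one methyl group. The hydrogens of this drawing sit on the methyl groups, on the amino group and on the hydroxyl group, and each of them stays on its own atom.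

The second reaction's barrier in kcal/mol: electronic energy 81.4; with zero-point energy 80.9; enthalpy 80.5; free energy (harmonic, 1 atm) 92.4; free energy (low modes after Grimme, 1 M) 90.8. At 298.15 K a move of the standard state from 1 atm to 1 M takes 1.9 kcal/mol (RT ln 24.46) off both free-energy barriers: two molecules become one saddle point in each reaction. What is left of the last step once the standard state is set aside, +0.4 in the first reaction and +0.3 kcal/mol in the second, is the low modes' treatment after Grimme.

Now read across the two drawings. Each starts with a double bond to a central carbon, to nitrogen in the imine and to oxygen in the acid, and in each that carbon ends with four single bonds. Each has a ring of four atoms at its transition state. The new bond to the central carbon comes from a carbon in one reaction and from an oxygen in the other. The atom or group that travels is a lone hydrogen in one drawing and a whole methyl group in the other. With the two drawings next to each other, in the first reaction a hydrogen is among the atoms whose bonds form or break, in the second reaction none is; both start from two molecules and end as one; the two are paired because their electronic barriers lie within 5.0 kcal/mol, their heavy atoms within three, they share no molecule and are not of one class. The two barriers lie within 1.0 kcal/mol of each other at both ends of the series, in electronic energy and in free energy (low modes after Grimme, 1 M). Zero-point energy changes the first reaction's barrier less the second's by -2.2, the step to enthalpy by +0.2, the step to free energy by +0.6 and the last step by +0.1 kcal/mol: -1.3 kcal/mol in all, from +0.8 kcal/mol in electronic energy to -0.5 kcal/mol in free energy (low modes after Grimme, 1 M); a plus raises the first reaction's barrier against the second's. Of the four steps zero-point energy moves the gap most; in 57 of every 100 pairs of this kind (a hydrogen at the changing bonds in one reaction alone; both from two molecules to one) chosen as this one is, computed alike, in which one step leads at all, the same step leads; zero-point energy and the step to free energy pull against each other. With zero-point energy the first reaction's barrier changes by -2.7 and the second reaction's by -0.5 kcal/mol: the lower step is the first reaction's.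

Look again at the carbon that carries the two amino groups and the hydroxyl group: C9-H9 sits on that carbon, and it is the bond that breaks there.

Before anything changes the first reaction has thirteen bonds to hydrogen as drawn, the second nine. Above 2,500 cm-1 the first reaction has thirteen modes in the two separate molecules and twelve at the saddle point, the second nine and nine; in both the first count equals the number of bonds to hydrogen atoms; in the first reaction one bond to hydrogen breaks, C9-H9, and one such mode is missing at the saddle point; in the second reaction none breaks and none is missing. The first reaction's zero-point step has -4.4 from the modes above 2,500 cm-1 and +1.7 kcal/mol from all other modes together, the second's +0.6 and -1.1 kcal/mol: the part of the modes above 2,500 cm-1 is the lower in the first reaction. The zero-point step is the lower where a hydrogen is among the atoms whose bonds form or break, as in 67 of 100 pairs of this kind; here every pair of the kind is counted, whichever step leads, and only the two zero-point steps are compared. In the first reaction one stretch of a bond to hydrogen, a mode above 2,500 cm-1, is there in the two separate molecules and not at the saddle point: that of the bond that breaks; its zero-point energy comes off the barrier; all other modes together close again 2.8 kcal/mol of the gap of 5.0 kcal/mol that the modes above 2,500 cm-1 put between the two zero-point steps.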